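`[F:7][C:5][F:3].CC(C)(c1cccc(F)c1)[C:1]#[CH:8]>>CC(C)(c1cccc(F)c1)[C:1]1=[CH:8][C:5]1([F:7])[F:3]`

`[F:7][C:5][F:3].CC(C)(CC#N)[C:1]#[CH:8]>>CC(C)(CC#N)[C:1]1=[CH:8][C:5]1([F:7])[F:3]`

As drawn, from left to right, either reaction is an addition of a singlet carbene to an alkyne (a cyclopropene forms).

One group is exchanged between the two structures: the 3-fluorophenyl member carries a benzene ring with a fluorine atom meta to the point of attachment, and the cyanomethyl member carries a methylene group that ends in a cyano group. Each of these groups hangs on a quaternary carbon that also holds two methyl groups and the alkyne carbon C1. The exchanged group stands further off from the reacting atoms: it is on no atom that gains a bond but on a neighbour of one, with the quaternary carbon lying between it and C1.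

The other partner in both reactions is difluorocarbene, a lone carbon C5 bearing the two fluorine atoms F7 and F3. The alkyne is terminal: C8 carries the hydrogen, C1 carries the quaternary carbon, and a triple bond joins them. In both reactions two bonds form, C5-C8 and C5-C1, and no bond breaks as drawn. C5 ends up joined to both alkyne carbons, so a ring closes. C8-C1 is drawn as a triple bond in the alkyne and as a double bond in the product. The products are cyclopropenes, each a three-membered ring with one ring carbon bearing two fluorine atoms, one bearing a hydrogen and one bearing the quaternary carbon.

The zero of both barriers is the separated molecules; both kinds of energy rest on the geometries computed at B3LYP-D3(BJ)/def2-SVP, and the harmonic frequencies are computed there too; the level B3LYP-D3(BJ)/def2-SVP and the gas phase apply to every barrier here; which barrier is the lower is said only for gaps over 1.0 kcal/mol; the free energies are for 298.15 K, each molecule taken as an ideal gas at 1 atm; two freely moving molecules have become one body at the saddle point, which trades translation and rotation for vibration, and the free energy counts this trade where the electronic energy does not.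

In electronic energy one finds a barrier of 5.7 kcal/mol for the 3-fluorophenyl member and of 4.4 kcal/mol for the cyanomethyl member, a gap of 1.3 kcal/mol with the cyanomethyl member as the lower.

In free energy, the 3-fluorophenyl member has a barrier of 17.5 kcal/mol and the cyanomethyl member one of 16.1 kcal/mol; the gap is 1.4 kcal/mol, and the lower barrier is the cyanomethyl member's.

The change from electronic energy to free energy moves the 3-fluorophenyl member's barrier by +11.8 kcal/mol and the cyanomethyl member's by +11.7 kcal/mol; with its sign, as the cyanomethyl member's barrier less the 3-fluorophenyl member's, the gap reads -1.3 kcal/mol and then -1.4 kcal/mol: a move of 0.1 kcal/mol.

Taking the counted pairs of the class together, 79 pairs of 36 reactions, a gap moves by 0.2 kcal/mol in the median where a barrier moves by 11.8 kcal/mol (sizes alone), and by 0.5 kcal/mol or less in eight pairs of ten; among the 33 pairs with a called gap in electronic energy the order is the same in free energy for 30, the other way round for none and too close to call for 3; the count takes in this pair too.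

If a further pair of this class is in question, the gap in free energy is estimated as the gap in electronic energy, plus or minus 0.5 kcal/mol in eight cases of ten; a single barrier is another matter: its median move, 11.8 kcal/mol, is at least twice the gap's, 0.2 kcal/mol; how true the harmonic treatment is lies outside these numbers.

Here the gap moves by 0.1 kcal/mol, which is within the allowance of 0.5 kcal/mol; the order of the two holds, with the cyanomethyl member the lower in electronic energy as in free energy.

How often such an estimate holds was counted on some computed cases of the class; for further cases it may hold less often.

B3LYP-D3(BJ)/def2-SVP puts the electronic barriers too low: on the same geometries ωB97M-V/def2-TZVP gives 12.3 kcal/mol for the 3-fluorophenyl member and 11.4 kcal/mol for the cyanomethyl member.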